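You have two molecules in front of you, and the place to start is with the groups on their reacting atoms: `FC(F)(F)[C:2]#[N+:7][N-:5]c1ccccc1.[CH2:8]=[O:3]>>FC(F)(F)[C:2]1=[N:7][N:5](c2ccccc2)[CH2:8][O:3]1`. The step drawn here, read from left to right, is a 1,3-dipolar cycloaddition of a nitrile imine to a carbonyl group.

What sits on those atoms? Take `FC(F)(F)[C:2]#[N+:7][N-:5]c1ccccc1` and read along its chain of three atoms. C2 carries the trifluoromethyl group, N5 carries a phenyl group, and N7, between them, carries no group at all. As drawn, N7 has a formal positive charge and N5 a formal negative charge, while C2 is tied to N7 by a triple bond.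

And the partner? In `[CH2:8]=[O:3]`, formaldehyde, C8 carries two hydrogens, O3 carries no group, and a double bond joins the two atoms.

Which atom meets which? Two bonds form in this step: C2-O3 and N5-C8. Each end of the three-atom chain therefore takes one end of the carbonyl group: the carbon end takes the oxygen, and the nitrogen end takes the methylene carbon.

What becomes of the multiple bonds? C2-N7 drops to a double bond, and O3-C8 drops to a single bond. At the saddle point the reacting atoms form a ring of five atoms.

What is new in the product, `FC(F)(F)[C:2]1=[N:7][N:5](c2ccccc2)[CH2:8][O:3]1`? The new bonds C2-O3 and N5-C8 close a five-membered ring, and the formal charges are gone. C2 now bears the trifluoromethyl group, O3 and a double bond to N7; N5 bears the phenyl group and C8; and C8 is a methylene carbon between N5 and O3.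

Geometries from B3LYP-D3(BJ)/def2-SVP; on them electronic energies in the gas phase, barriers from the separated molecules. The barrier of this step: 7.0 kcal/mol at B3LYP/def2-SVP; 2.7 kcal/mol at B3LYP-D3(BJ)/def2-SVP; the move, -4.3 kcal/mol. Among the 35 steps of its class computed alike the median move is -6.5 kcal/mol; between -8.2 kcal/mol and -4.3 kcal/mol lie eight of ten: this step lies at the upper edge of that span. For a next step of this class computed alike: add the class's median to the barrier at B3LYP/def2-SVP and allow for 2.2 kcal/mol: in eight of ten or more of these steps the sum lay that near the barrier at B3LYP-D3(BJ)/def2-SVP. This step's own sum, 0.5 kcal/mol, misses its barrier at B3LYP-D3(BJ)/def2-SVP by 2.2 kcal/mol: within the allowance; with nothing added the two barriers lie 4.3 kcal/mol apart; this step is one of the 35 steps counted.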